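At the reactant end of the path, before any bond has started to change, two separate ketenes stand in one complex: `CC(C)(C)C=C=O`, which has a tert-butyl group, and `O=C=CCl`, which has a chlorine atom. With the atoms that change labelled, the step as drawn is `CC(C)(C)C=[C:2]=[O:4].O=[C:7]=[CH:9]Cl>>CC(C)(C)/C=[C:2]1\[O:4][C:7](=O)[C@H:9]1Cl`. As drawn, from left to right, this step is a [2+2] cycloaddition of two ketenes to a 4-alkylidene beta-lactone (the diketene type).

What does each molecule bring to the step? Each ketene is a chain of three atoms, carbon, carbon and oxygen, joined by two double bonds. In `CC(C)(C)C=[C:2]=[O:4]` the chain runs from the carbon that carries the tert-butyl group and one hydrogen, through C2, to O4. In `O=[C:7]=[CH:9]Cl` it runs from C9, which carries the chlorine and one hydrogen, through C7, to an unlabelled oxygen.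

Which bonds are new? Two bonds form, and each joins one ketene to the other. C9-C2 forms between the chlorine-bearing carbon of one ketene and the middle carbon of the other. C7-O4 forms between the middle carbon of the chlorine-bearing ketene and the oxygen of the tert-butyl ketene.

What becomes of the double bonds at these atoms? No bond breaks outright. C2-O4 drops to a single bond. C9-C7 drops to a single bond. Each of the two remains as a link in the product.

What does the product look like? In `CC(C)(C)/C=[C:2]1\[O:4][C:7](=O)[C@H:9]1Cl` a four-membered ring runs through C2, O4, C7 and C9. O4 links C2 and C7, and the new link between C9 and C2 closes the ring on its other side.

What stands at each ring atom? C2 keeps its double bond to the carbon that carries the tert-butyl group, and that double bond now stands outside the ring. C7 keeps its double bond to the unlabelled oxygen, so C7 is the carbonyl carbon of the lactone. O4 carries nothing beyond its two ring bonds. C9 carries the chlorine and one hydrogen, and it is a stereocentre as drawn.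

How close do the two substituents stand to the atoms that change? The chlorine is bonded directly to C9. The tert-butyl group is one carbon away from C2, on the carbon that also carries a hydrogen.

Energies are electronic, at B3LYP-D3(BJ)/def2-SVP in the gas phase, counted from the complex of the two partners; how far a bond has come means the share made of its change in Wiberg bond order between the path's two ends. 22.4 kcal/mol up to the saddle point, -26.7 kcal/mol from end to end of the path. The saddle point in numbers: C9-C2 1.84 Å (bond order 0.50) and C7-O4 2.39 Å (bond order 0.13).

32%: so far, on the mean, the two forming bonds have come at the saddle point; over 251 steps of the class, computed alike, the median is 33%, and the middle eight tenths run from 26% to 44%: this step lies inside that span. These steps split at their median reaction energy, -30.8 kcal/mol: the more downhill half has its saddle points at a median of 28%, the other half at 39%: in this class the bonds have come less far at the saddle points of the more downhill steps; this step is of the less downhill half. Its class beside two others computed alike, in the order of their median reaction energies; each gives that median and the median of how far the bonds have come at the saddle points: a 1,3-dipolar cycloaddition of an azimine to an alkyne, 158 steps: -51.5 kcal/mol, 30%; this step's class, 251 steps: -30.8 kcal/mol, 33%; a Cope rearrangement, 509 steps: -2.0 kcal/mol, 49%.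

Over the steps of this step's class the bond in C9-C2's place is the further along at the saddle point in 97 of every 100, the one in C7-O4's place in 0; in 3 the two are level or no call can be made; in this step C9-C2 is the further along. Eight of ten or more of the steps of this step's class keep within 11 points of its median; allow for as much on a next step of the class; less far the more downhill that next step is.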